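Bonds to account for in `COc1cccc([C:9]2=[C:5](C)[CH2:4]C[CH2:7]2)c1>>COc1cccc([C:9]2=[CH:7]C[CH:4]=[C:5]2C)c1.[H][H]`: H4-H7 forms, while H4-C4 and C7-H7 break. H4 is bonded to C4 and H7 to C7, and both carbons belong to the five-membered ring, joined through one methylene carbon. C5 carries the methyl group and C9 carries the methoxyphenyl ring. In the drawn product, C5-C9 drops to a single bond, C4-C5 rises to a double bond and C9-C7 rises to a double bond. The step drawn here, read from left to right, is a loss of dihydrogen from a five-membered ring (a 1,4-elimination across the ring).

The saddle point and the minima on both sides were optimised once, at B3LYP-D3(BJ)/def2-SVP; every other level here is a single point on those geometries. Open questions for later me: how high is the barrier at that level, what does the whole step cost, and how far do these numbers differ from level to level?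

Convention for these notes: the level is B3LYP-D3(BJ)/def2-SVP in the gas phase, the energies are given in electronic energy and a barrier is counted from the reactant at its lowest located minimum, unless something else is named. For the saddle point, the calculation gives a 60.9 kcal/mol barrier at B3LYP-D3(BJ)/def2-SVP in the gas phase, in electronic energy, above the reactant at its lowest located minimum. The step as a whole comes to a reaction energy of 33.4 kcal/mol at B3LYP-D3(BJ)/def2-SVP in the gas phase, in electronic energy, between the separate, relaxed molecules of the two sides.

Now the other levels, one name after another, each on those same geometries. Nearest in name comes a 62.9 kcal/mol barrier at B3LYP/def2-SVP//B3LYP-D3(BJ)/def2-SVP in the gas phase, in electronic energy, above the reactant at its lowest located minimum. Beside it stands a reaction energy of 31.8 kcal/mol at B3LYP/def2-SVP//B3LYP-D3(BJ)/def2-SVP in the gas phase, in electronic energy, between the separate, relaxed molecules of the two sides. From B3LYP-D3(BJ)/def2-SVP to B3LYP/def2-SVP//B3LYP-D3(BJ)/def2-SVP the barrier, counted from the reactant at its lowest located minimum, rises by 2.0 kcal/mol; both barriers are in electronic energy in the gas phase.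

Next, a change of basis set, which brings a 63.7 kcal/mol barrier at B3LYP-D3(BJ)/6-31G(d)//B3LYP-D3(BJ)/def2-SVP in the gas phase, in electronic energy, above the reactant at its lowest located minimum. For the two sides of the step, the figure is a reaction energy of 34.0 kcal/mol at B3LYP-D3(BJ)/6-31G(d)//B3LYP-D3(BJ)/def2-SVP in the gas phase, in electronic energy, between the separate, relaxed molecules of the two sides. From B3LYP-D3(BJ)/def2-SVP to B3LYP-D3(BJ)/6-31G(d)//B3LYP-D3(BJ)/def2-SVP the barrier, counted from the reactant at its lowest located minimum, rises by 2.8 kcal/mol; both barriers are in electronic energy in the gas phase.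

With that basis set kept, the next entry is a 65.7 kcal/mol barrier at B3LYP/6-31G(d)//B3LYP-D3(BJ)/def2-SVP in the gas phase, in electronic energy, above the reactant at its lowest located minimum. Its partner for the whole step is a reaction energy of 32.4 kcal/mol at B3LYP/6-31G(d)//B3LYP-D3(BJ)/def2-SVP in the gas phase, in electronic energy, between the separate, relaxed molecules of the two sides. From B3LYP-D3(BJ)/def2-SVP to B3LYP/6-31G(d)//B3LYP-D3(BJ)/def2-SVP the barrier, counted from the reactant at its lowest located minimum, rises by 4.8 kcal/mol; both barriers are in electronic energy in the gas phase.

Two levels with other names remain, both with a new basis set. One of them brings a 61.2 kcal/mol barrier at PBE0-D3(BJ)/def2-TZVP//B3LYP-D3(BJ)/def2-SVP in the gas phase, in electronic energy, above the reactant at its lowest located minimum. For the step as a whole, it brings a reaction energy of 35.3 kcal/mol at PBE0-D3(BJ)/def2-TZVP//B3LYP-D3(BJ)/def2-SVP in the gas phase, in electronic energy, between the separate, relaxed molecules of the two sides. From B3LYP-D3(BJ)/def2-SVP to PBE0-D3(BJ)/def2-TZVP//B3LYP-D3(BJ)/def2-SVP the barrier, counted from the reactant at its lowest located minimum, moves by 0.3 kcal/mol: the two values count as about the same; both barriers are in electronic energy in the gas phase.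

The last one on my list brings a 66.4 kcal/mol barrier at ωB97X-D/def2-TZVP//B3LYP-D3(BJ)/def2-SVP in the gas phase, in electronic energy, above the reactant at its lowest located minimum. Across the whole step, there is a reaction energy of 34.6 kcal/mol at ωB97X-D/def2-TZVP//B3LYP-D3(BJ)/def2-SVP in the gas phase, in electronic energy, between the separate, relaxed molecules of the two sides. From B3LYP-D3(BJ)/def2-SVP to ωB97X-D/def2-TZVP//B3LYP-D3(BJ)/def2-SVP the barrier, counted from the reactant at its lowest located minimum, rises by 5.5 kcal/mol; both barriers are in electronic energy in the gas phase.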